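`C[C:1]#[N+:4][O-:3].c1cncc([CH:8]=[CH2:6])c1>>C[C:1]1=[N:4][O:3][C@H:8](c2cccnc2)[CH2:6]1`

`Clc1ccc([C:1]#[N+:4][O-:3])cc1.c1cncc([CH:8]=[CH2:6])c1>>Clc1ccc([C:1]2=[N:4][O:3][C@@H:8](c3cccnc3)[CH2:6]2)cc1`

As drawn, from left to right, either reaction is a 1,3-dipolar cycloaddition of a nitrile oxide to an alkene.

The methyl member and the 4-chlorophenyl member differ in one group, the one on C1: a methyl group in the methyl member, a 4-chlorophenyl group in the 4-chlorophenyl member. In each, the molecule that carries this group is a nitrile oxide, a chain of C1, N4 and O3 with a triple bond between C1 and N4, a formal positive charge on N4 and a formal negative charge on O3. In the methyl member this molecule is acetonitrile oxide; in the 4-chlorophenyl member, the ring on C1 bears chlorine at the carbon para to C1. The second molecule is the same in both members: a pyridine ring with a vinyl group on the carbon meta to the ring nitrogen. C8 is the vinyl carbon attached to the pyridine ring, and C6 is the terminal methylene carbon.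

In both members two bonds form, C1-C6 and O3-C8, and no bond breaks as drawn. C6-C8 drops to a single bond. C1-N4 is drawn triple in the nitrile oxide and double in the product. N4-O3 is drawn single on both sides. The varied group sits directly on C1, an atom that gains a bond. Each product is a neutral isoxazoline, a five-membered ring of C1, N4, O3, C8 and C6, with the varied group on C1, the pyridine ring on C8, and C6 as the ring methylene.

The level B3LYP-D3(BJ)/def2-SVP and the gas phase apply to every barrier here; one set of geometries, from B3LYP-D3(BJ)/def2-SVP, serves both kinds of energy, and the harmonic frequencies come from there too; either member's barrier starts from the separated molecules; two barriers that lie 1.0 kcal/mol or less apart count as too close to call; for the free energies every molecule counts as an ideal gas at 1 atm and 298.15 K; from two separated molecules a barrier in free energy also counts the free motion that is lost when the two move as one at the saddle point, which the electronic energy leaves out.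

For the methyl member the barrier in electronic energy is 8.0 kcal/mol, for the 4-chlorophenyl member it is 6.9 kcal/mol; the gap is 1.1 kcal/mol, and the lower barrier is the 4-chlorophenyl member's.

In free energy, the methyl member has a barrier of 19.9 kcal/mol and the 4-chlorophenyl member one of 19.6 kcal/mol: 0.3 kcal/mol apart, and so too close to call.

The change from electronic energy to free energy moves the methyl member's barrier by +11.9 kcal/mol and the 4-chlorophenyl member's by +12.7 kcal/mol; taken as the 4-chlorophenyl member's barrier less the methyl member's, the gap is -1.1 kcal/mol in electronic energy and -0.3 kcal/mol in free energy, a move of 0.8 kcal/mol.

With 781 pairs of 884 reactions of this class counted, a single barrier moves by a median of 13.0 kcal/mol, the gap of a pair by a median of 0.4 kcal/mol, signs left aside; eight of ten gaps stay within 0.8 kcal/mol; counted over the 445 pairs whose gap is called in electronic energy: the same order in free energy in 367, the other order in none, too close to call in 78; this pair is among those counted.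

For a further pair of this class, the estimate of the gap in free energy is the gap in electronic energy, to within 0.8 kcal/mol in eight cases of ten; against a gap's 0.4 kcal/mol, a barrier's own median move is 13.0 kcal/mol: twice as much or more; how true the harmonic treatment is lies outside these numbers.

With 0.8 kcal/mol, the move of this pair's gap lies within the allowance of 0.8 kcal/mol; the 4-chlorophenyl member has the lower barrier in electronic energy; in free energy the two are too close to call.

How often such an estimate holds was counted on some computed cases of the class; for further cases it may hold less often.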